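How do the bonds change in `C[C:9](C)=[CH:5][NH:4][CH:3]=O>>[H]/[N:4]=[CH:5]\[C:9](C)(C)[CH:3]=O`, and how far does the barrier of this step depend on the way it is calculated?

C9-C3 has to form and N4-C3 has to break: one new bond between two carbon atoms, and one bond lost between nitrogen and carbon. Its class: steps of two public data sets, computed anew, in which bonds between the same elements form, break and change their order in the same pattern.

Let us read the reactant from one end to the other. C3 is a formyl carbon: it bears one hydrogen and a doubly bonded oxygen, and its remaining bond goes to N4. N4 bears one hydrogen and links C3 to C5. C5 bears one hydrogen and is joined by a double bond to C9, and C9 carries two methyl groups and no hydrogen. The reactant is therefore an enamide, a formamide whose nitrogen is bonded to one carbon of a carbon-carbon double bond.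

Now follow the formyl group. C3 keeps its hydrogen and its oxygen, and it exchanges N4 for C9 as its partner. N4-C5 rises to a double bond, and C9-C5 drops to a single bond. The reacting atoms are C3, N4, C5 and C9, and at the saddle point they form a ring of four atoms. No hydrogen changes its partner, and neither side carries a formal charge, so the two structures are isomers.

The product has a new quaternary carbon at C9, which bears the two methyl groups, the formyl group and C5. Its new imine unit joins C5 to N4, and N4 still bears its hydrogen.

Gas phase, electronic energies, barriers from the minimum at the reactant end of the path; the geometries come from B3LYP-D3(BJ)/def2-SVP. 76.9 kcal/mol at B3LYP/def2-SVP, 75.5 kcal/mol at B3LYP-D3(BJ)/def2-SVP: this step's barrier moves by -1.4 kcal/mol between the two. In its class, 196 steps computed alike, the same change comes to -0.1 kcal/mol in the median and to between -1.3 kcal/mol and +0.7 kcal/mol in eight of ten: this step lies under the lower end of that span. The class's median move, -0.1 kcal/mol, is small: what counts on a next step of this class computed alike is the allowance: the barrier at B3LYP/def2-SVP with the median added came within 1.2 kcal/mol of the barrier at B3LYP-D3(BJ)/def2-SVP in eight of ten or more of these steps. On this step itself 76.9 kcal/mol with the median added gives 76.8 kcal/mol, 1.3 kcal/mol from the 75.5 kcal/mol at B3LYP-D3(BJ)/def2-SVP: outside that allowance; with nothing added the two barriers lie 1.4 kcal/mol apart; this step is one of the 196 steps counted.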